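Start with the drawing and trust nothing else yet: `c1coc(C[N:4]2CCCC2)c1.[CH3:6][Br:7]>>c1coc(C[N+:4]2([CH3:6])CCCC2)c1.[Br-:7]`. The left partner is a pyrrolidine, a saturated ring of five atoms. Its nitrogen, N4, carries three carbons: two ring carbons and the methylene group that links it to a furan ring. C6 is a methyl carbon, and Br7 is its one neighbour heavier than hydrogen. Both reactants are neutral, while the right side shows a cation with a formal positive charge on N4 beside a bromide anion. So N4-C6 forms and C6-Br7 breaks. As drawn, from left to right, this step is a Menshutkin reaction (an amine with an alkyl halide).

What may be claimed from the structures alone? The forecaster reasoned that a methyl carbon and bromide as leaving group would make the substitution easy. It reasoned that the furan ring would withdraw slightly by induction. The forecaster expected a barrier typical of a tertiary amine with methyl bromide in a polar solvent. It expected that slight deactivation to push the estimate up a little. On the energy of the whole step, the forecaster reasoned that the new carbon-nitrogen bond and ionic solvation would outweigh the lost carbon-bromine bond. It expected the step to run downhill from separated neutral molecules to ions.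

Those are claims, and a claim needs terms. What does a quoted barrier stand for? Here what follows is electronic energy at ωB97M-V/def2-TZVP on geometries from B3LYP-D3(BJ)/ma-def2-SVP (with p functions on hydrogen) in a conductor-like polarizable continuum model of acetonitrile wherever nothing else is named, with each barrier counted from the separated molecules; the geometries were optimised in that medium too.

How high, then, is the saddle point? The bare figure is a barrier in electronic energy above the separated molecules at ωB97M-V/def2-TZVP//B3LYP-D3(BJ)/ma-def2-SVP (with p functions on hydrogen) in a conductor-like polarizable continuum model of acetonitrile that comes to 9.9 kcal/mol. The blind forecast of 23.0 kcal/mol for the barrier in electronic energy above the separated molecules at ωB97M-V/def2-TZVP//B3LYP-D3(BJ)/ma-def2-SVP (with p functions on hydrogen) in a conductor-like polarizable continuum model of acetonitrile was 13.1 kcal/mol too high.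

Is that figure the whole answer? With zero-point energy included, the calculation arrives at a barrier in electronic energy with zero-point energy above the separated molecules at ωB97M-V/def2-TZVP//B3LYP-D3(BJ)/ma-def2-SVP (with p functions on hydrogen) in a conductor-like polarizable continuum model of acetonitrile that comes to 11.1 kcal/mol. Enthalpy comes next, and the step has a barrier in enthalpy above the separated molecules at ωB97M-V/def2-TZVP//B3LYP-D3(BJ)/ma-def2-SVP (with p functions on hydrogen) in a conductor-like polarizable continuum model of acetonitrile that comes to 11.1 kcal/mol.

The free energy of activation is the free-energy difference between the saddle point and the separated reactants, the quantity that enters the rate constant of transition-state theory. The harmonic treatment yields a barrier in free energy (harmonic, 1 atm) above the separated molecules at ωB97M-V/def2-TZVP//B3LYP-D3(BJ)/ma-def2-SVP (with p functions on hydrogen) in a conductor-like polarizable continuum model of acetonitrile that comes to 21.4 kcal/mol. Treating the low modes after Grimme, the step has a barrier in free energy (low modes after Grimme, 1 atm) above the separated molecules at ωB97M-V/def2-TZVP//B3LYP-D3(BJ)/ma-def2-SVP (with p functions on hydrogen) in a conductor-like polarizable continuum model of acetonitrile that comes to 22.3 kcal/mol. The standard state still has to be pinned down. The harmonic route then has a barrier in free energy (harmonic, 1 M) above the separated molecules at ωB97M-V/def2-TZVP//B3LYP-D3(BJ)/ma-def2-SVP (with p functions on hydrogen) in a conductor-like polarizable continuum model of acetonitrile that comes to 19.6 kcal/mol. The low-mode route has a barrier in free energy (low modes after Grimme, 1 M) above the separated molecules at ωB97M-V/def2-TZVP//B3LYP-D3(BJ)/ma-def2-SVP (with p functions on hydrogen) in a conductor-like polarizable continuum model of acetonitrile that comes to 20.4 kcal/mol.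

And how much rests on the method? Keeping the structures of the saddle point and of the minima on both sides as B3LYP-D3(BJ)/ma-def2-SVP (with p functions on hydrogen) gave them, the barrier in electronic energy above the separated molecules in a conductor-like polarizable continuum model of acetonitrile is 4.0 kcal/mol at B3LYP-D3(BJ)/ma-def2-SVP (with p functions on hydrogen), 5.1 kcal/mol at B3LYP-D3(BJ)/def2-TZVP, 7.8 kcal/mol at PBE0-D3(BJ)/def2-TZVP and 9.9 kcal/mol at ωB97M-V/def2-TZVP.

Where does the step lead? The step shows a reaction energy of -30.2 kcal/mol in electronic energy between the minima at the two ends of the path at B3LYP-D3(BJ)/ma-def2-SVP (with p functions on hydrogen) in a conductor-like polarizable continuum model of acetonitrile. The step carries a reaction energy of -28.1 kcal/mol in electronic energy between the minima at the two ends of the path at ωB97M-V/def2-TZVP//B3LYP-D3(BJ)/ma-def2-SVP (with p functions on hydrogen) in a conductor-like polarizable continuum model of acetonitrile. It ends with a reaction energy of -25.5 kcal/mol in electronic energy between the separate, relaxed molecules of the two sides at ωB97M-V/def2-TZVP//B3LYP-D3(BJ)/ma-def2-SVP (with p functions on hydrogen) in a conductor-like polarizable continuum model of acetonitrile. The blind forecast of -10.0 kcal/mol for the reaction energy in electronic energy between the separate, relaxed molecules of the two sides at ωB97M-V/def2-TZVP//B3LYP-D3(BJ)/ma-def2-SVP (with p functions on hydrogen) in a conductor-like polarizable continuum model of acetonitrile was 15.5 kcal/mol too high.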